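Question: how high is the barrier of `O=[S@:5]1[CH2:6][CH:9]=[CH:8][C@H:1](c2cccc(F)c2)[O:4]1>>O=[S:5]=[O:4].Fc1cccc(/[CH:1]=[CH:8]/[CH:9]=[CH2:6])c1`, and how does the quoted number depend on the level of theory and the medium?

Answer: the structures come first. C1 carries a fluorophenyl group and is bonded to the ring oxygen O4 and to the alkene carbon C8. O4 is bonded to the sulfur S5, which carries a second oxygen outside the ring. S5 is also bonded to the methylene carbon C6, and C6 is bonded to the other alkene carbon, C9. The drawn ring has six members. In the products, C6-S5 and C1-O4 are broken. C9-C8 drops to a single bond, C6-C9 and C8-C1 rise to double bonds, and O4-S5 rises to a double bond.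

The step drawn here, read from left to right, is a retro-hetero-Diels-Alder loss of sulfur dioxide from a sultine to a diene.

The forecaster reasoned that the barrier should lie under that of a carbon-only retro-Diels-Alder reaction because the departing fragment would be a stable small molecule. It thought that rings of this kind would form and revert easily. For the energy of the whole step, the forecaster reasoned that two sigma bonds would be lost against one further pi bond and a strong sulfur-oxygen double bond. It expected the diene to gain full conjugation with the aryl ring. The forecaster concluded that the step should be downhill.

Energies are given in electronic energy at ωB97M-V/def2-TZVP//B3LYP-D3(BJ)/def2-SVP in the gas phase, unless something else is named, and a barrier is counted from the reactant at its lowest located minimum.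

At the saddle point the reacting atoms form a ring of six atoms, and the shape is exo. The calculation finds a barrier of 21.5 kcal/mol in electronic energy above the reactant at its lowest located minimum at ωB97M-V/def2-TZVP//B3LYP-D3(BJ)/def2-SVP in the gas phase. On the height of this climb: the blind forecast of 21.0 kcal/mol for the barrier in electronic energy above the reactant at its lowest located minimum at ωB97M-V/def2-TZVP//B3LYP-D3(BJ)/def2-SVP in the gas phase lies 0.5 kcal/mol under the calculated value and counts as a hit.

Now the level of theory: the barrier in electronic energy above the reactant at its lowest located minimum in the gas phase, always with the saddle point and the minima on both sides as optimised at B3LYP-D3(BJ)/def2-SVP, comes to 15.7 kcal/mol at B3LYP-D3(BJ)/def2-SVP, 25.1 kcal/mol at M06-2X/6-31G(d), 16.7 kcal/mol at PBE0-D3(BJ)/def2-TZVP and 21.5 kcal/mol at ωB97M-V/def2-TZVP. Set against the level of the geometries, in electronic energy in the gas phase, the change from B3LYP-D3(BJ)/def2-SVP to M06-2X/6-31G(d)//B3LYP-D3(BJ)/def2-SVP raises the barrier, counted from the reactant at its lowest located minimum, by 9.4 kcal/mol. In electronic energy in the gas phase, the change from B3LYP-D3(BJ)/def2-SVP to PBE0-D3(BJ)/def2-TZVP//B3LYP-D3(BJ)/def2-SVP moves the barrier, counted from the reactant at its lowest located minimum, by 1.0 kcal/mol, which counts as about the same.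

Continuum solvent comes last, beginning with acetonitrile: going from the gas phase to a conductor-like polarizable continuum model of acetonitrile at B3LYP-D3(BJ)/def2-SVP, in electronic energy, moves the barrier, counted from the reactant at its lowest located minimum, by 0.3 kcal/mol, which counts as about the same, and going from the gas phase to the SMD (solvation model based on density) continuum model of acetonitrile at B3LYP-D3(BJ)/def2-SVP, in electronic energy, moves the barrier, counted from the reactant at its lowest located minimum, by 0.3 kcal/mol, which counts as about the same. For toluene, going from the gas phase to a conductor-like polarizable continuum model of toluene at B3LYP-D3(BJ)/def2-SVP, in electronic energy, moves the barrier, counted from the reactant at its lowest located minimum, by 0.2 kcal/mol, which counts as about the same, and going from the gas phase to the SMD (solvation model based on density) continuum model of toluene at B3LYP-D3(BJ)/def2-SVP, in electronic energy, moves the barrier, counted from the reactant at its lowest located minimum, by 0.1 kcal/mol, which counts as about the same.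

The path ends on a reaction energy of 4.3 kcal/mol in electronic energy between the minima at the two ends of the path at ωB97M-V/def2-TZVP//B3LYP-D3(BJ)/def2-SVP in the gas phase. A second figure is a reaction energy of 4.0 kcal/mol in electronic energy between the minima at the two ends of the path at B3LYP-D3(BJ)/def2-SVP in the gas phase. A third is a reaction energy of 6.1 kcal/mol in electronic energy between the separate, relaxed molecules of the two sides at ωB97M-V/def2-TZVP//B3LYP-D3(BJ)/def2-SVP in the gas phase. The blind forecast of -6.0 kcal/mol for the reaction energy in electronic energy between the separate, relaxed molecules of the two sides at ωB97M-V/def2-TZVP//B3LYP-D3(BJ)/def2-SVP in the gas phase lies 12.1 kcal/mol under the calculated value.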